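`COc1ccccc1[SiH2:9][CH2:4][C:7]#[N:8]`

Si9 carries two hydrogens and an aryl ring, and that ring has a methoxy group on the carbon next to the one bound to silicon. The remaining bond of Si9 goes to the methylene carbon C4. C4 in turn carries the cyano group, with C7 joined to N8 by a triple bond. The step as drawn is `COc1ccccc1[SiH2:9][CH2:4][C:7]#[N:8]>>COc1ccccc1[SiH2:9][N:8]=[C:7]=[CH2:4]`.

The step drawn here, read from left to right, is a 1,3 shift of silicon from carbon to nitrogen in alpha-silyl nitriles.

Read from the two structures, Si9-N8 forms and Si9-C4 breaks in the same step. C4-C7 rises to a double bond, and C7-N8 is drawn triple on the left and double on the right. The saddle point and the minima on both sides were optimised at B3LYP-D3(BJ)/def2-SVP, and every other level is a single point on those structures. How high is the barrier of this step? How far does that number differ from level to level? And what becomes of the reaction energy across the same levels?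

For what follows, the setting, unless another is named: electronic energy, B3LYP-D3(BJ)/def2-SVP, the gas phase; a barrier is measured from the reactant at its lowest located minimum. The calculation finds a 59.2 kcal/mol barrier in electronic energy above the reactant at its lowest located minimum at B3LYP-D3(BJ)/def2-SVP in the gas phase. The first of the single points gives a 58.5 kcal/mol barrier in electronic energy above the reactant at its lowest located minimum at B3LYP/6-31G(d)//B3LYP-D3(BJ)/def2-SVP in the gas phase. The second brings a 57.9 kcal/mol barrier in electronic energy above the reactant at its lowest located minimum at B3LYP-D3(BJ)/6-31G(d)//B3LYP-D3(BJ)/def2-SVP in the gas phase. With the third comes a 57.8 kcal/mol barrier in electronic energy above the reactant at its lowest located minimum at M06-2X/6-31G(d)//B3LYP-D3(BJ)/def2-SVP in the gas phase. The series closes with a 54.5 kcal/mol barrier in electronic energy above the reactant at its lowest located minimum at M06-2X/def2-TZVP//B3LYP-D3(BJ)/def2-SVP in the gas phase.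

Now the two ends of the step, reactant and product. On the optimised minima, the step has a 9.9 kcal/mol reaction energy in electronic energy between the reactant and the product, each at its lowest located minimum at B3LYP-D3(BJ)/def2-SVP in the gas phase. The first single point yields a 10.0 kcal/mol reaction energy in electronic energy between the reactant and the product, each at its lowest located minimum at B3LYP/6-31G(d)//B3LYP-D3(BJ)/def2-SVP in the gas phase. Then comes a 12.0 kcal/mol reaction energy in electronic energy between the reactant and the product, each at its lowest located minimum at B3LYP-D3(BJ)/6-31G(d)//B3LYP-D3(BJ)/def2-SVP in the gas phase. The third single point yields a 13.5 kcal/mol reaction energy in electronic energy between the reactant and the product, each at its lowest located minimum at M06-2X/6-31G(d)//B3LYP-D3(BJ)/def2-SVP in the gas phase. The last entry in the series is a 9.1 kcal/mol reaction energy in electronic energy between the reactant and the product, each at its lowest located minimum at M06-2X/def2-TZVP//B3LYP-D3(BJ)/def2-SVP in the gas phase.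

What remains is the size of each shift in the barrier, taken against the level of the optimisation and in the same order. For the first single point, in electronic energy in the gas phase, the change from B3LYP-D3(BJ)/def2-SVP to B3LYP/6-31G(d)//B3LYP-D3(BJ)/def2-SVP moves the barrier, counted from the reactant at its lowest located minimum, by 0.7 kcal/mol, which counts as about the same. For the second, in electronic energy in the gas phase, the change from B3LYP-D3(BJ)/def2-SVP to B3LYP-D3(BJ)/6-31G(d)//B3LYP-D3(BJ)/def2-SVP lowers the barrier, counted from the reactant at its lowest located minimum, by 1.3 kcal/mol. For the third, in electronic energy in the gas phase, the change from B3LYP-D3(BJ)/def2-SVP to M06-2X/6-31G(d)//B3LYP-D3(BJ)/def2-SVP lowers the barrier, counted from the reactant at its lowest located minimum, by 1.4 kcal/mol. Finally, in electronic energy in the gas phase, the change from B3LYP-D3(BJ)/def2-SVP to M06-2X/def2-TZVP//B3LYP-D3(BJ)/def2-SVP lowers the barrier, counted from the reactant at its lowest located minimum, by 4.7 kcal/mol.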